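`N#Cc1cccc([C:3]([CH2:2][O:4][CH:7]=[CH2:8])=[CH2:5])c1>>N#Cc1cccc([C:3](=[CH2:2])[CH2:5][CH2:8][CH:7]=[O:4])c1`

`OC[C:3]([CH2:2][O:4][CH:7]=[CH2:8])=[CH2:5]>>OC[C:3](=[CH2:2])[CH2:5][CH2:8][CH:7]=[O:4]`

Taken from left to right as drawn, the one reaction is a Claisen-type [3,3]-sigmatropic rearrangement of an allyl vinyl or allyl aryl ether, sulfide or amine and so is the other.

The 3-cyanophenyl member and the hydroxymethyl member share the six labelled atoms at which bonds change: C2, C3, C5, O4, C7 and C8. On the left-hand side of each stands an ether in which O4 links C2 to C7. C3, bonded to C2, carries a terminal double bond to C5, and C7 carries a terminal double bond to C8. On the right-hand side of each stands an aldehyde with C7 as its carbonyl carbon, and C2 has become a terminal methylene. C8-C5 is the new bond, and O4-C2 breaks. C8-C7 drops to a single bond, as does C3-C5. C7-O4 rises to a double bond, as does C2-C3. The one group that is changed stands on C3, on the left-hand side and on the right-hand side alike, and C3 is itself an atom whose bonds change. In the 3-cyanophenyl member this group is a benzene ring, attached to C3 by one ring carbon, with its cyano group further off at the meta position of that ring. In the hydroxymethyl member it is a methylene group bearing a hydroxyl group, attached to C3 by that carbon.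

Lower means further towards the negative; at 1.0 kcal/mol or less apart, two reaction energies are too close to call; what is compared throughout is the reaction energy at B3LYP-D3(BJ)/def2-SVP in the gas phase; either member's reaction energy is a difference between the reactant and the product, each at its lowest located minimum: right-hand side less left-hand side; structures are not part of the comparison: reactants and products are those of B3LYP-D3(BJ)/def2-SVP, and so are the harmonic frequencies; the conditions behind a free energy are an ideal gas at 1 atm for each molecule, and 298.15 K.

For the reaction energy in electronic energy the calculation returns -17.4 kcal/mol for the 3-cyanophenyl member and -20.1 kcal/mol for the hydroxymethyl member: a difference of 2.7 kcal/mol, and the hydroxymethyl member lies lower.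

In free energy the reaction energy of the 3-cyanophenyl member is -18.4 kcal/mol and that of the hydroxymethyl member -19.7 kcal/mol; the difference comes to 1.3 kcal/mol, and the lower value belongs to the hydroxymethyl member.

The hydroxymethyl member's reaction energy less the 3-cyanophenyl member's equals the energy of an exchange on paper, in which the hydroxymethyl member's reaction runs forwards and the 3-cyanophenyl member's backwards.

On going from electronic energy to free energy the reaction energy of the 3-cyanophenyl member shifts by -1.0 kcal/mol, the one of the hydroxymethyl member by +0.4 kcal/mol; the difference reads -2.7 kcal/mol in electronic energy and -1.3 kcal/mol in free energy and so changes by 1.4 kcal/mol.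

For 1,477 pairs from 1,515 reactions of the class, by size, reaction energies shift by 0.7 kcal/mol in the median and differences change by 0.6 kcal/mol; eight in ten differences change by no more than 1.2 kcal/mol; for the 1,083 pairs that can be ranked in electronic energy, the ranking in free energy is the same in 939, reversed in none and too close to call in 144; that count includes this pair.

On a further pair from this class, the difference in electronic energy serves as the estimate in free energy, to within 1.2 kcal/mol eight times out of ten; of the 1,083 ranked pairs the ranking survives in 939; for a single reaction energy the median shift is 0.7 kcal/mol, above the difference's 0.6 kcal/mol yet under two times that; the counts compare one setting with the other and give no verdict on the harmonic treatment.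

The rule, applied to this pair, misses by 1.4 kcal/mol, outside the 1.2 kcal/mol allowed; and the hydroxymethyl member keeps the lower reaction energy from electronic energy to free energy.

How often such an estimate holds was counted on some computed cases of the class; for further cases it may hold less often.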